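How far along its path does the saddle point of this step lie, and where does that put it among steps of its kind?

Let us start at the reactant end of the path, where the two molecules are still separate and every bond is as drawn. The reaction is `CC(=O)[CH:3]=[N+:8]=[N-:9].O=S(=O)(c1ccc(Cl)cc1)[C:6]#[N:7]>>CC(=O)[C@@H:3]1[N:8]=[N:9][N:7]=[C:6]1S(=O)(=O)c1ccc(Cl)cc1`.

Take the left side one molecule at a time. In `CC(=O)[CH:3]=[N+:8]=[N-:9]` the reacting atoms are a chain of three: C3, N8 and N9. C3 carries one hydrogen and an acetyl group, whose carbonyl carbon is bonded directly to it. N8, in the middle of the chain, has a formal positive charge, and N9, at its end, has a formal negative charge.

The other molecule, `O=S(=O)(c1ccc(Cl)cc1)[C:6]#[N:7]`, brings two reacting atoms, C6 and N7, joined by a triple bond. This is a cyano group, and N7 is its terminal atom. C6 is bonded to the sulfur of a sulfonyl group, and that sulfur also carries a benzene ring with a chlorine para to it.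

As drawn, from left to right, this step is a 1,3-dipolar cycloaddition of a diazo compound to a nitrile.

Now read the right side, `CC(=O)[C@@H:3]1[N:8]=[N:9][N:7]=[C:6]1S(=O)(=O)c1ccc(Cl)cc1`, and compare it atom by atom with the left. Two bonds form: C3-C6 joins the two carbons, and N9-N7 joins the two nitrogen ends. No bond breaks outright. C3-N8 drops to a single bond, and C6-N7 drops to a double bond. N8-N9 is drawn as a double bond on both sides. The formal charges on N8 and N9 are gone from the product.

The drawn product has a five-membered ring made of two carbons and three nitrogens, running C3, N8, N9, N7, C6 and back to C3. C3 now has four neighbours: its hydrogen, the acetyl group, C6 and N8. C6 keeps the sulfonyl group, so the acetyl and sulfonyl groups stand on neighbouring ring atoms. Both groups, and the chlorinated benzene ring, are drawn the same on each side of the arrow. All four bonds that change lie among the reacting atoms C3, N8, N9, N7 and C6, and at the saddle point these atoms form a ring of five atoms.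

Energies are electronic, at B3LYP-D3(BJ)/def2-SVP in the gas phase, counted from the complex of the two partners; how far a bond has come means the share made of its change in Wiberg bond order between the path's two ends. 14.4 kcal/mol is the barrier, -3.6 kcal/mol the reaction energy. At the saddle point C3-C6 measures 1.92 Å (bond order 0.48) and N9-N7 measures 2.41 Å (bond order 0.22). The 53 steps of its class, computed alike, have a median of 33% for how far the two forming bonds have come at the saddle point, and eight of ten lie between 28% and 37%; here it is 35% on the mean: this step lies inside that span. Of these steps the half with a reaction energy of -10.0 kcal/mol or under has its saddle points at a median of 31%, the other half at 36%: in this class the bonds have come less far at the saddle points of the more downhill steps; this step is of the less downhill half. Beside two other classes computed alike, from the most downhill on, each with its median reaction energy and the median of how far the bonds have come at its saddle points: 30 steps of the kind a gas-phase four-centre addition of a single alcohol molecule across the two carbons of a ketene: -38.7 kcal/mol, 46%; 62 steps of the kind a 1,3-dipolar cycloaddition of a nitrone to an imine: -12.4 kcal/mol, 44%; this step's own class, 53 steps: -10.0 kcal/mol, 33%. Of every 100 steps of this step's class 55 have the bond in C3-C6's place further along at the saddle point, 0 the one in N9-N7's place, and in 45 the two are level or no call can be made; in this step C3-C6 is the further along. A next step of this step's class has 5 points to allow for around the class's median: eight of ten or more of its steps keep within that; less far the more downhill that next step is.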